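`C=C/[CH:1]=[N+:2](/C)[O-:8].CC(C)OC[C:4]#[CH:6]`

In the nitrone, C1 carries a vinyl group and is double-bonded to N2, and N2 bears a methyl group and the oxygen O8. In the alkyne, C6 is the bare end of the triple bond, while C4 carries a methylene group that leads through an ether oxygen to an isopropyl group. The step as drawn is `C=C/[CH:1]=[N+:2](/C)[O-:8].CC(C)OC[C:4]#[CH:6]>>C=C[C@@H:1]1[N:2](C)[O:8][C:4](COC(C)C)=[CH:6]1`.

Which bonds change? C1-C6 forms and O8-C4 forms, and the product holds a ring of five atoms. C1-N2 drops to a single bond, and C6-C4 stands as a double bond in the product. As drawn, from left to right, this step is a 1,3-dipolar cycloaddition of a nitrone to an alkyne.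

What should this cost and release? The forecaster judged the alkyne to be unactivated and a stiffer, less polarizable partner than an alkene. The forecaster pictured a fairly synchronous transition structure. The forecaster reasoned that the vinyl group would stabilize the nitrone, and that its partial loss of conjugation at C1 would raise the barrier slightly. For the reaction energy, the forecaster reasoned that two pi bonds would be traded for two sigma bonds. It argued that the charge separation of the nitrone would vanish, and that the lost vinyl conjugation would trim the gain.

How high is the barrier? The level is ωB97M-V/def2-TZVP//B3LYP-D3(BJ)/def2-SVP in the gas phase, the energies are given in electronic energy and a barrier is counted from the separated molecules, unless something else is named. The calculation finds a barrier of 12.6 kcal/mol at ωB97M-V/def2-TZVP//B3LYP-D3(BJ)/def2-SVP in the gas phase, in electronic energy, above the separated molecules. The blind forecast of 17.0 kcal/mol for the barrier in electronic energy above the separated molecules at ωB97M-V/def2-TZVP//B3LYP-D3(BJ)/def2-SVP in the gas phase turned out 4.4 kcal/mol too high.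

What does the kind of energy do to that number? With zero-point energy, the step shows a barrier of 13.5 kcal/mol at ωB97M-V/def2-TZVP//B3LYP-D3(BJ)/def2-SVP in the gas phase, in electronic energy with zero-point energy, above the separated molecules. The enthalpy of activation is the difference in enthalpy between the transition state and the reactants, which is the electronic difference plus the zero-point and thermal terms. In enthalpy, the step has a barrier of 13.0 kcal/mol at ωB97M-V/def2-TZVP//B3LYP-D3(BJ)/def2-SVP in the gas phase, in enthalpy, above the separated molecules. The harmonic treatment of free energy brings a barrier of 26.2 kcal/mol at ωB97M-V/def2-TZVP//B3LYP-D3(BJ)/def2-SVP in the gas phase, in free energy (harmonic, 1 atm), above the separated molecules. With the low modes treated after Grimme, the step has a barrier of 27.1 kcal/mol at ωB97M-V/def2-TZVP//B3LYP-D3(BJ)/def2-SVP in the gas phase, in free energy (low modes after Grimme, 1 atm), above the separated molecules. A change of standard state leads to a barrier of 24.3 kcal/mol at ωB97M-V/def2-TZVP//B3LYP-D3(BJ)/def2-SVP in the gas phase, in free energy (harmonic, 1 M), above the separated molecules. The same change with the Grimme treatment leads to a barrier of 25.2 kcal/mol at ωB97M-V/def2-TZVP//B3LYP-D3(BJ)/def2-SVP in the gas phase, in free energy (low modes after Grimme, 1 M), above the separated molecules.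

What do other levels give on the same geometries? On the geometries optimised at B3LYP-D3(BJ)/def2-SVP, the saddle point's and those of the minima on both sides, the barrier in electronic energy above the separated molecules in the gas phase comes to 8.9 kcal/mol at B3LYP-D3(BJ)/def2-SVP, 12.7 kcal/mol at M06-2X/6-311+G(d,p), 7.3 kcal/mol at PBE0-D3(BJ)/def2-SVP, 15.7 kcal/mol at ωB97X-D/def2-TZVP and 12.6 kcal/mol at ωB97M-V/def2-TZVP. Taken one at a time, with B3LYP-D3(BJ)/def2-SVP as the reference, M06-2X/6-311+G(d,p)//B3LYP-D3(BJ)/def2-SVP gives a barrier, counted from the separated molecules, that is 3.8 kcal/mol higher, in electronic energy in the gas phase. Next, with B3LYP-D3(BJ)/def2-SVP as the reference, PBE0-D3(BJ)/def2-SVP//B3LYP-D3(BJ)/def2-SVP gives a barrier, counted from the separated molecules, that is 1.6 kcal/mol lower, in electronic energy in the gas phase. Closing the row, with B3LYP-D3(BJ)/def2-SVP as the reference, ωB97X-D/def2-TZVP//B3LYP-D3(BJ)/def2-SVP gives a barrier, counted from the separated molecules, that is 6.8 kcal/mol higher, in electronic energy in the gas phase.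

What does a surrounding continuum do to this barrier? At B3LYP-D3(BJ)/def2-SVP, in electronic energy, a conductor-like polarizable continuum model of toluene in place of the gas phase raises the barrier, counted from the separated molecules, by 2.2 kcal/mol, and at B3LYP-D3(BJ)/def2-SVP, in electronic energy, the SMD (solvation model based on density) continuum model of toluene in place of the gas phase raises the barrier, counted from the separated molecules, by 2.1 kcal/mol. At B3LYP-D3(BJ)/def2-SVP, in electronic energy, a conductor-like polarizable continuum model of acetonitrile in place of the gas phase raises the barrier, counted from the separated molecules, by 4.0 kcal/mol, and at B3LYP-D3(BJ)/def2-SVP, in electronic energy, the SMD (solvation model based on density) continuum model of acetonitrile in place of the gas phase raises the barrier, counted from the separated molecules, by 3.4 kcal/mol.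

Where does the step lead? The path ends with a reaction energy of -42.2 kcal/mol at ωB97M-V/def2-TZVP//B3LYP-D3(BJ)/def2-SVP in the gas phase, in electronic energy, between the minima at the two ends of the path. A second figure is a reaction energy of -37.5 kcal/mol at B3LYP-D3(BJ)/def2-SVP in the gas phase, in electronic energy, between the minima at the two ends of the path. The free molecules give a reaction energy of -47.8 kcal/mol at ωB97M-V/def2-TZVP//B3LYP-D3(BJ)/def2-SVP in the gas phase, in electronic energy, between the separate, relaxed molecules of the two sides. The blind forecast of -42.0 kcal/mol for the reaction energy in electronic energy between the separate, relaxed molecules of the two sides at ωB97M-V/def2-TZVP//B3LYP-D3(BJ)/def2-SVP in the gas phase turned out 5.8 kcal/mol too high.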